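Let us start with what stands on the board. The reactant is `FC(F)(F)/[CH:7]=[CH:9]\[O:5][CH2:6][CH:2]=[CH2:1]`: an allyl group, C1, C2 and C6, hangs on the oxygen O5, and O5 is joined to a vinyl unit, C9 and C7. C7 carries the trifluoromethyl group and one hydrogen. The allyl carbons carry only hydrogens.

Which bonds must change? C7-C1 forms and O5-C6 breaks. C9-O5 rises to a double bond, and C6-C2 rises to a double bond. C7-C9 drops to a single bond, and C2-C1 drops to a single bond. Written out, we have `FC(F)(F)/[CH:7]=[CH:9]\[O:5][CH2:6][CH:2]=[CH2:1]>>FC(F)(F)[C@@H:7]([CH2:1][CH:2]=[CH2:6])[CH:9]=[O:5]`. In both paths the reacting atoms form a ring of six atoms at the transition state. The bonds are the same, and the paths go by the names boat and chair. C7 becomes a stereocentre: as drawn, the boat path ends at `C=CC[C@@H](C=O)C(F)(F)F`, the chair path at `C=CC[C@H](C=O)C(F)(F)F`. These are mirror images, and since the reactant is achiral, each path gives both equally.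

What would one say from the structures alone? The forecaster reasoned that the boat would eclipse the ends of the array across the new bond and would set the two unsaturated fragments against each other. It reasoned, mistakenly, that the trifluoromethyl group could find an outward position in the chair, while in the boat it would be pushed toward the allyl fragment; in fact the Z double bond holds that group pseudo-axial in the chair. The forecaster thought that the bare allyl side would offer nothing to tip the balance toward the boat. The forecaster expected that the chair path would have the lower barrier, by the gap it thought usual for an open-chain ether of this kind plus an increment for the trifluoromethyl group.

We fix our convention: what follows is electronic energy at ωB97M-V/def2-TZVP on geometries from B3LYP-D3(BJ)/def2-SVP in the gas phase wherever nothing else is named, with each barrier counted from the reactant at its lowest located minimum. On the order of the two barriers, the blind forecast that the chair path would have the lower barrier holds: the barrier in electronic energy above the reactant at its lowest located minimum at ωB97M-V/def2-TZVP//B3LYP-D3(BJ)/def2-SVP in the gas phase on the boat path, 35.5 kcal/mol, is higher than that on the chair path, 31.5 kcal/mol. For the size of the separation, the blind forecast of 6.0 kcal/mol for the gap by which the chair path would lie below the other, both barriers taken in electronic energy above the reactant at its lowest located minimum at ωB97M-V/def2-TZVP//B3LYP-D3(BJ)/def2-SVP in the gas phase, came out 2.0 kcal/mol too large, which counts as a hit.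

Now we walk each path to its saddle point, the boat to begin with. Its optimised structure has 2.46 Å for C7-C1 and 2.02 Å for O5-C6 at the boat transition state. A word on bookkeeping: the bond orders are of Wiberg's kind, in the IAO basis, at B3LYP-D3(BJ)/def2-SVP. By that count, at the boat transition state, C7-C1 is less advanced than O5-C6, and the two forming and breaking bonds have made 45% of their change in bond order on average at the boat transition state.

We turn to the chair. There we find 2.38 Å for C7-C1 and 1.94 Å for O5-C6 at the chair transition state. Again at the chair transition state, C7-C1 is less advanced than O5-C6, and the two forming and breaking bonds have made 43% of their change in bond order on average at the chair transition state.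

With both saddle points drawn, the calculation says that the barrier in electronic energy above the reactant at its lowest located minimum at ωB97M-V/def2-TZVP//B3LYP-D3(BJ)/def2-SVP in the gas phase of the boat path lies 4.0 kcal/mol above that of the chair path. As a verdict, the chair path is favoured over the boat path, of the paths computed.

What sets the two transition states apart? As to position along the path, the transition state is central in both paths. Side by side, the mean share of their change in bond order that the two forming and breaking bonds have made at the chair transition state, 43%, and that at the boat transition state, 45%, are about the same. On how evenly the bonds change, the synchronicity at the chair transition state, 0.70, is larger than that at the boat transition state, 0.62. At the product end, the reaction energy in electronic energy between the separate, relaxed molecules of the two sides at ωB97M-V/def2-TZVP//B3LYP-D3(BJ)/def2-SVP in the gas phase on the chair path, -18.8 kcal/mol, and that on the boat path, -18.8 kcal/mol, are about the same.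

And the length of the breaking bond at the transition state?

In this pair the lower barrier in electronic energy above the reactant at its lowest located minimum at ωB97M-V/def2-TZVP//B3LYP-D3(BJ)/def2-SVP in the gas phase goes with the shorter O5-C6 distance at the transition state.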